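Looking at `CC(C)O[C:2]1=[C:8](C(F)(F)F)[O:5][C:7](=[O:10])[C:6]1=[O:3]>>CC(C)O[C:2]([C:8](C(F)(F)F)=[O:5])=[C:6]=[O:3].[C-:7]#[O+:10]`, the forecaster thought that C7 would depart with O10 and that the rest of the ring would unfold. As drawn, from left to right, this step is a loss of carbon monoxide from a furan-2,3-dione to an alpha-oxoketene.

Notes to self, reading the drawing. The ring has five atoms. C2 carries the isopropoxy group and C8 the trifluoromethyl group. C7 bears O10, C6 bears O3, and those two carbonyl carbons are bonded to each other. The two bonds that break are O5-C7 and C7-C6, both at C7. C2-C8 drops to a single bond, C6-C2 rises to a double bond, O5-C8 rises to a double bond, and C7-O10 rises to a triple bond.

The forecaster reasoned that C7-C6 would be weak already, sitting between two carbonyl carbons that should repel each other. It thought that breaking this bond would let C6 relax into a linear ketene with O3. The forecaster judged O5-C7 to be an ester-like bond and a stronger one. It reasoned that the lone pairs on O5 would start the new carbonyl with C8, and that this cleavage would be assisted but would lag. The forecaster expected both cleavages to run in one concerted but unequal motion. It concluded that the carbon-carbon bond should be much more broken than the carbon-oxygen bond at the transition state. The forecaster guessed a stretched length for each of the two bonds. It concluded that the transition state would be central overall, with one bond far advanced and the other only partly broken.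

For the barrier, the forecaster reasoned that the isopropoxy group would lower it somewhat, and, mistakenly, that the trifluoromethyl group would mainly stabilize the product ketone (a trifluoromethyl group in fact destabilizes an adjacent carbonyl). It judged that these effects would roughly cancel, and that the barrier should resemble that of a plain ring of this type.

Energy next. Unless something else is named, an energy here is an electronic energy at ωB97M-V/def2-TZVP on geometries from B3LYP-D3(BJ)/def2-SVP in the gas phase, and a barrier is counted from the minimum at the reactant end of the path. The climb to the saddle point comes out as a barrier in electronic energy above the minimum at the reactant end of the path at ωB97M-V/def2-TZVP//B3LYP-D3(BJ)/def2-SVP in the gas phase that comes to 30.2 kcal/mol. The blind forecast of 31.0 kcal/mol for the barrier in electronic energy above the minimum at the reactant end of the path at ωB97M-V/def2-TZVP//B3LYP-D3(BJ)/def2-SVP in the gas phase came out 0.8 kcal/mol too high, which counts as a hit. For the whole step the calculation has a 16.3 kcal/mol reaction energy in electronic energy between the minima at the two ends of the path at ωB97M-V/def2-TZVP//B3LYP-D3(BJ)/def2-SVP in the gas phase.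

Now the geometry. The optimised saddle point has a single imaginary frequency of 179i cm-1. Of the stretching of the two breaking bonds in the imaginary mode, C7-C6 makes up 68%.

The carbon-oxygen bond of the ring shows O5-C7 at 1.38 Å at the reactant end of the path against O5-C7 at 2.19 Å at the transition state. The forecast of 1.75 Å for O5-C7 came out 0.44 Å too short.

The carbon-carbon bond goes from C7-C6 at 1.56 Å at the reactant end of the path to C7-C6 at 2.08 Å at the transition state. The forecast of 2.05 Å for C7-C6 came out 0.03 Å too short, which counts as a hit.

What does the electronic structure look like at that point? Bond orders are Wiberg bond orders in the IAO basis and charges are IAO charges, at B3LYP-D3(BJ)/def2-SVP. The two ring bonds on their way out stand at a bond order of 0.18 for O5-C7 at the transition state and a bond order of 0.35 for C7-C6. On the remaining ring bonds the calculation has a bond order of 1.64 for O5-C8, a bond order of 1.37 for C6-C2 and a bond order of 1.19 for C2-C8. At the departing carbon the comparison is C7 with a charge of 0.48 e at the reactant end of the path against C7 with a charge of 0.28 e at the transition state. The ring oxygen has O5 with a charge of -0.30 e at the reactant end of the path against O5 with a charge of -0.39 e at the transition state.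

How far along is the step at the saddle point? O5-C7 has covered 83% of the way to its product bond order, and C7-C6 has covered 60% of the way to its product bond order. The forecast that the carbon-carbon bond would be much more broken than the carbon-oxygen bond does not hold. The two breaking bonds have made 71% of their change in bond order on average, with a synchronicity of 0.83 at the transition state. Along the path C7-C6 lags behind O5-C7, and along the path the bonds change in one stage. The blind forecast that the transition state would be central does not hold: the saddle point is late.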